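The question: which atoms join in the step `[CH:4]#[N+:5][O-:3].c1coc([CH:9]=[S:6])n1>>c1coc([C@@H:9]2[O:3][N:5]=[CH:4][S:6]2)n1`, and what stands at them on each side?

The reacting carbon C4 of `[CH:4]#[N+:5][O-:3]` carries one hydrogen and is bound to N5, and N5 is bound to O3, with a formal positive charge on N5 and a formal negative charge on O3. The reacting carbon C9 of `[S:6]=[CH:9]c1ncco1` carries one hydrogen and an oxazole ring, attached through the ring carbon that lies between the ring oxygen and the ring nitrogen; S6 is bound to C9 alone, by a double bond. The step drawn here, read from left to right, is a 1,3-dipolar cycloaddition of a nitrile oxide to a thiocarbonyl group.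

The product is `[CH:4]1=[N:5][O:3][C@@H:9](c2ncco2)[S:6]1`, and it has two new bonds: C4-S6 forms between the nitrile oxide carbon and the sulfur, and O3-C9 forms between the oxygen and the thiocarbonyl carbon. These close a five-membered ring of C9, O3, N5, C4 and S6. No connection between two atoms is gone. S6-C9 drops to a single bond, and C4-N5, triple on the left, is double on the right. The formal charges on N5 and O3 are absent from the product. C9 now has four different partners, namely hydrogen, the oxazole ring, O3 and S6, and is drawn as a stereocentre.

By reaction energy is meant the difference between the separate, relaxed molecules of the two sides; the geometries come from B3LYP-D3(BJ)/def2-SVP and stay the same at both levels; the energies are electronic, in the gas phase. The reaction energy of this step is -30.5 kcal/mol at B3LYP/def2-SVP, -35.4 kcal/mol at B3LYP-D3(BJ)/def2-SVP; that is a shift of -4.9 kcal/mol. Over 71 counted steps of this class, the shift has a median of -6.8 kcal/mol, eight of ten from -7.9 kcal/mol to -5.3 kcal/mol; among those counted, this step lies over that span. As to a further step of the class, take 6.8 kcal/mol off the value at B3LYP/def2-SVP, and the result estimates its reaction energy at B3LYP-D3(BJ)/def2-SVP, with a margin of 1.5 kcal/mol, that span's farthest reach from its median; what the margin covers is the shift's spread among the counted steps, not the error of either level. For this step the rule yields -30.5 kcal/mol less 6.8 kcal/mol, that is -37.3 kcal/mol; at B3LYP-D3(BJ)/def2-SVP the calculation gives -35.4 kcal/mol, a gap of 1.9 kcal/mol, outside the margin. On the same geometries the more reliable ωB97M-V/def2-TZVP gives this step a reaction energy of -44.5 kcal/mol.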